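A cyclopropyl group and two cyano groups sit on or next to the reacting atoms in `N#C[C:7]1=[C:2](C#N)[C@@:11]2(C3CC3)[CH:6]=[CH:9][C@@H:3]1[CH2:10][CH2:8]2>>N#C[c:7]1[c:2](C#N)[c:11](C2CC2)[cH:6][cH:9][cH:3]1.[CH2:10]=[CH2:8]`. The step drawn here, read from left to right, is a retro-Diels-Alder loss of an alkene from a bicyclooctadiene to an arene.

Where do these groups stand? C11 and C3 are the bridgeheads of the reactant, and three two-carbon bridges join them. C11 has four carbon neighbours: C2, C6, C8 and a carbon of the cyclopropyl group. C3 has three carbon neighbours, C7, C9 and C10, and it also carries a hydrogen.

What makes up each bridge? One bridge is the double bond C2-C7, with a cyano group on each of its carbons; C2 is bonded to C11 and C7 to C3. Another is the double bond C9-C6, with a hydrogen on each of its carbons; C6 is bonded to C11 and C9 to C3. The remaining bridge is C10-C8, two methylene carbons with no substituent; C8 is bonded to C11 and C10 to C3.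

Which bonds break? C11-C8 breaks and C3-C10 breaks, in the same step. C10-C8 rises to a double bond, and the two methylene carbons leave as ethene, `C=C`.

What becomes of the ring that remains? The six carbons C7, C2, C11, C6, C9 and C3 make up the benzene ring of `N#C[c:7]1[cH:3][cH:9][cH:6][c:11](C2CC2)[c:2]1C#N`. C2-C7 and C9-C6, drawn double in the reactant, and C11-C2, C11-C6, C7-C3 and C3-C9, drawn single there, stand as ring bonds of the arene.

The structures are the gas-phase ones throughout, and a solvent model is laid on them in single-point calculations; the barriers told here are electronic energies, all at B3LYP-D3(BJ)/def2-SVP; the zero of every barrier is the reactant at its lowest located minimum.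

For this step a barrier of 28.2 kcal/mol in the gas phase stands beside one of 27.7 kcal/mol in a conductor-like polarizable continuum model of toluene; that makes a shift of -0.5 kcal/mol.

Looking at all 158 counted steps of this class, a median shift of -0.4 kcal/mol is found, and a span of -0.6 kcal/mol to -0.1 kcal/mol for eight of ten; this step is one of the counted; it lies within that span.

Should a further step of the class come up, take 0.4 kcal/mol off its barrier in the gas phase to estimate the one in the conductor-like model of toluene, the margin being 0.3 kcal/mol, the farthest that the span runs from its median; the margin is as wide as the shift scatters in the class and says nothing of a model's accuracy; more than half of the median shift is margin here (0.3 kcal/mol of 0.4 kcal/mol): the direction carries to a further step, the size much less so.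

For the step at hand, 28.2 kcal/mol less 0.4 kcal/mol gives 27.8 kcal/mol; the calculation in the conductor-like model of toluene gives 27.7 kcal/mol; the gap, 0.1 kcal/mol, lies inside the margin; without the 0.4 kcal/mol of the rule the gap is 0.5 kcal/mol.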